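The ring in which the bonds change has to be read off the reaction as drawn: `CS(=O)(=O)[C:2]([CH:6]=[CH2:1])=[CH2:4].CCOC[CH:7]=[O:3]>>CCOC[C@H:7]1[CH2:4][C:2](S(C)(=O)=O)=[CH:6][CH2:1][O:3]1`. Which atoms belong to it? Follow the diene from C4 through C2 and C6 to C1, step across to O3, go on to C7 and return to C4. At the saddle point these reacting atoms form a ring of six atoms, and the shape is exo. As drawn, from left to right, this step is a hetero-Diels-Alder reaction of a diene with a heterodienophile.

What has to happen in that ring? Two bonds form: C4-C7 and C1-O3. C7-O3 drops to a single bond, C4-C2 drops to a single bond and C6-C1 drops to a single bond, while C2-C6 rises to a double bond. As drawn, the product `CCOC[C@H:7]1[CH2:4][C:2](S(C)(=O)=O)=[CH:6][CH2:1][O:3]1` is a ring of six atoms with O3 in it; the methylsulfonyl group stays on C2 and the ethoxymethyl group on C7.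

Before any energy is believed, one thing has to be known: where do the structures come from? The saddle point and the minima on both sides were optimised at B3LYP-D3(BJ)/def2-SVP. The energies at M06-2X/6-311+G(d,p) and at ωB97X-D/def2-TZVP are single points on those structures. That leaves questions open. How far does the barrier shift at each of the other two levels, and in which direction? What is the barrier itself at each level? What is the reaction energy at each level?

Unless something else is named, barriers are counted from the separated molecules and given in electronic energy, in the gas phase, at B3LYP-D3(BJ)/def2-SVP.

Start with the shifts, one level after the other. Going from B3LYP-D3(BJ)/def2-SVP to M06-2X/6-311+G(d,p)//B3LYP-D3(BJ)/def2-SVP, in electronic energy in the gas phase, raises the barrier, counted from the separated molecules, by 6.2 kcal/mol. The second single point needs the same check. Going from B3LYP-D3(BJ)/def2-SVP to ωB97X-D/def2-TZVP//B3LYP-D3(BJ)/def2-SVP, in electronic energy in the gas phase, raises the barrier, counted from the separated molecules, by 9.2 kcal/mol.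

A shift is only a difference, and a careful reader still has to ask for the barriers themselves, level by level. Keeping the structures of the saddle point and of the minima on both sides as B3LYP-D3(BJ)/def2-SVP gave them, the barrier in electronic energy above the separated molecules in the gas phase is 17.1 kcal/mol at B3LYP-D3(BJ)/def2-SVP, 23.3 kcal/mol at M06-2X/6-311+G(d,p) and 26.3 kcal/mol at ωB97X-D/def2-TZVP.

What remains to be known is the energy between the two ends of the step. The calculation gives a reaction energy that comes to -32.5 kcal/mol in electronic energy between the separate, relaxed molecules of the two sides at B3LYP-D3(BJ)/def2-SVP in the gas phase. Single-point energies on the same minima give a reaction energy that comes to -32.6 kcal/mol in electronic energy between the separate, relaxed molecules of the two sides at M06-2X/6-311+G(d,p)//B3LYP-D3(BJ)/def2-SVP in the gas phase. Last stands a reaction energy that comes to -30.7 kcal/mol in electronic energy between the separate, relaxed molecules of the two sides at ωB97X-D/def2-TZVP//B3LYP-D3(BJ)/def2-SVP in the gas phase.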